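`C[C:4]#[N+:8][CH2-:2].C/[CH:6]=[CH:1]\[N+](=O)[O-]`

Student: What does putting a nitro group on C1, in place of a trifluoromethyl group, do to this ring closure?

Tutor: Start from the drawings, and take them slowly. The nitro member is `C[C:4]#[N+:8][CH2-:2].C/[CH:6]=[CH:1]\[N+](=O)[O-]>>C[C:4]1=[N:8][CH2:2][C@H:6](C)[C@@H:1]1[N+](=O)[O-]`, and the trifluoromethyl member is `C[C:4]#[N+:8][CH2-:2].C/[CH:6]=[CH:1]\C(F)(F)F>>C[C:4]1=[N:8][CH2:2][C@H:6](C)[C@@H:1]1C(F)(F)F`. Both begin from the same molecule, `[CH2-:2][N+:8]#[C:4]C`, in which N8 stands between the methylene end C2 and the carbon C4. Its partner carries a double bond between C1 and C6, with a methyl group on C6 in both members. Two bonds form, C4-C1 and C2-C6, and the product ring runs through C1, C6, C2, N8 and C4.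

Now look at where the change sits. The varied group stands directly on C1, an atom that receives one of the new bonds, and C6 is its neighbour. That leaves two things open. How high is the barrier with each group? And does a change on C1 reach only the bond at C1, or also the bond at C6?

Take the barrier. For everything that comes next, unless the sentence names something else, read every energy as electronic energy at ωB97M-V/def2-TZVP on geometries from B3LYP-D3(BJ)/def2-SVP in the gas phase and every barrier as measured from the separated molecules. In the calculation, going from the trifluoromethyl member to the nitro member lowers the barrier in electronic energy above the separated molecules at ωB97M-V/def2-TZVP//B3LYP-D3(BJ)/def2-SVP in the gas phase by 2.8 kcal/mol, from 2.3 kcal/mol to -0.5 kcal/mol.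

Then look at the transition state of each member. Here by bond order is meant the Wiberg bond order in the IAO basis, at B3LYP-D3(BJ)/def2-SVP. The group stands on C1. The bond to ask about is therefore C4-C1, which ends on that very atom. How far has it come in each member? The share of its change in bond order that C4-C1 has made at the transition state of the trifluoromethyl member, 19%, is larger than that at the transition state of the nitro member, 12%.

What about C2-C6, at the other carbon of the double bond, and the mean of the two forming bonds? The two members are about the same in the mean share of their change in bond order that the two forming bonds have made and the share of its change in bond order that C2-C6 has made, all at the transition state. Set the two bonds of a single transition state beside each other, and C2-C6 and C4-C1 are about equally far along at the transition state of the trifluoromethyl member.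

How evenly do the bonds change in each member? The synchronicity at the transition state of the nitro member, 0.68, is smaller than that at the transition state of the trifluoromethyl member, 0.91. Where on the path does the saddle point stand? The transition state is early in both members. And where does the step end? The reaction energy in electronic energy between the separate, relaxed molecules of the two sides at ωB97M-V/def2-TZVP//B3LYP-D3(BJ)/def2-SVP in the gas phase for the trifluoromethyl member, -79.2 kcal/mol, and that for the nitro member, -79.5 kcal/mol, are about the same.

One comparison remains, so that you can judge for yourself how far the effect on the barrier hangs on the method: the barrier in electronic energy above the separated molecules at B3LYP-D3(BJ)/def2-SVP in the gas phase for the nitro member, -4.5 kcal/mol, is lower than that for the trifluoromethyl member, -1.6 kcal/mol.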